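In the diene `N#C[C:6]1=[CH:5][CH:7]=[CH:8]C1` the cyano group sits on C6, one end of the four-carbon unit C6, C5, C7, C8, and a ring methylene joins C8 back to C6. In the aldehyde `C[CH:9]=[O:2]` the carbonyl carbon C9 carries a methyl group and is doubly bonded to O2. Two bonds form, C6-C9 and C8-O2, and the reacting atoms make up a ring of six at the endo transition state. On the way to `C[C@H:9]1[O:2][C@H:8]2[CH:7]=[CH:5][C@:6]1(C#N)C2`, C5-C7 rises to a double bond, while C5-C6, C7-C8 and C9-O2 drop to single bonds.

The forecaster reasoned that the cyano group draws electron density out of the diene, and it reasoned that this makes a poor pairing with an aldehyde. A cycloaddition onto a simple carbonyl group was also expected to be harder than one onto a carbon-carbon double bond. The forecaster argued that two pi bonds are exchanged for two sigma bonds, so the step should release energy. The release should be limited, in the forecaster's view, by the cost of giving up the carbonyl pi bond and of building the bridged bicycle.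

A convention comes ahead of the energies: unless something else is named, an energy here is an electronic energy at ωB97M-V/def2-TZVP on geometries from B3LYP-D3(BJ)/def2-SVP in the gas phase, and a barrier is counted from the separated molecules. For this saddle point the calculation gives a barrier in electronic energy above the separated molecules at ωB97M-V/def2-TZVP//B3LYP-D3(BJ)/def2-SVP in the gas phase that comes to 21.5 kcal/mol. As to the height of the climb, the blind forecast of 27.0 kcal/mol for the barrier in electronic energy above the separated molecules at ωB97M-V/def2-TZVP//B3LYP-D3(BJ)/def2-SVP in the gas phase came out 5.5 kcal/mol too high. Across the step, the two sides are separated by a reaction energy of -8.5 kcal/mol in electronic energy between the separate, relaxed molecules of the two sides at ωB97M-V/def2-TZVP//B3LYP-D3(BJ)/def2-SVP in the gas phase. The blind forecast of -13.0 kcal/mol for the reaction energy in electronic energy between the separate, relaxed molecules of the two sides at ωB97M-V/def2-TZVP//B3LYP-D3(BJ)/def2-SVP in the gas phase came out 4.5 kcal/mol too low.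

The starting point of the count is the next thing to vary. The two partners form a complex on the way to the saddle point, and the computed surface has a barrier in electronic energy above the complex of the two partners at ωB97M-V/def2-TZVP//B3LYP-D3(BJ)/def2-SVP in the gas phase that comes to 27.4 kcal/mol. At the level of the geometries themselves, counted from the complex of the two partners the barrier in electronic energy at B3LYP-D3(BJ)/def2-SVP in the gas phase is 8.1 kcal/mol higher than counted from the separated molecules. One caution: in a basis of this size each partner borrows the other's basis functions once the two are close, which lowers the complex and the transition state by a few kcal/mol against the separated molecules (basis-set superposition).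

The level of theory can be exchanged while the structures stay as they are: with the saddle point and the minima on both sides kept as optimised at B3LYP-D3(BJ)/def2-SVP, the barrier in electronic energy above the separated molecules in the gas phase comes to 19.0 kcal/mol at B3LYP-D3(BJ)/def2-SVP, 18.3 kcal/mol at B3LYP-D3(BJ)/6-31G(d), 22.8 kcal/mol at B3LYP-D3(BJ)/def2-TZVP and 21.5 kcal/mol at ωB97M-V/def2-TZVP. Set against the level of the geometries, going from B3LYP-D3(BJ)/def2-SVP to B3LYP-D3(BJ)/6-31G(d)//B3LYP-D3(BJ)/def2-SVP, in electronic energy in the gas phase, moves the barrier, counted from the separated molecules, by 0.7 kcal/mol, which counts as about the same. With the triple-zeta basis and the same functional, going from B3LYP-D3(BJ)/def2-SVP to B3LYP-D3(BJ)/def2-TZVP//B3LYP-D3(BJ)/def2-SVP, in electronic energy in the gas phase, raises the barrier, counted from the separated molecules, by 3.8 kcal/mol.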